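`C/[CH:10]=[CH:5]/Br.N#Cc1cccc([C:2](=[O:8])[O:6][OH:1])c1`

Look at what sits on the reacting atoms. In the alkene, C10 carries a methyl group and C5 carries a bromine. In the peracid, the outer oxygen O1 holds the hydrogen H1 and is joined to O6. O6 sits on the carbonyl carbon C2, which also bears O8 and a benzene ring with a cyano group. The step as drawn is `C/[CH:10]=[CH:5]/Br.N#Cc1cccc([C:2](=[O:8])[O:6][OH:1])c1>>C[C@@H:10]1[C@@H:5](Br)[O:1]1.N#Cc1cccc([C:2]([OH:8])=[O:6])c1`. The step drawn here, read from left to right, is an epoxidation of an alkene by a peracid (the Prilezhaev reaction).

Comparing the two sides, C10-O1 and C5-O1 form, O1-O6 breaks, O1-H1 breaks and H1-O8 forms. The new ring in the product has three atoms. C10-C5 drops to a single bond. On the acid side, C2-O8 drops to a single bond and O6-C2 rises to a double bond.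

The forecaster reasoned that the methyl group on C10 should help the alkene attack O1. The forecaster argued that the bromine on C5 would make the double bond less electron rich and raise the barrier somewhat. The forecaster thought that the cyano group on the ring would make O1 more electrophilic and lower the barrier. The forecaster judged the barrier by balancing these two sides against each other. The forecaster pictured H1 moving from O1 to O8 in the same cyclic arrangement. O1-H1 should break and H1-O8 should form essentially together. The transition state should sit central on the path. The whole change was expected to run in one continuous stage.

Now to the calculation. For all that comes, unless the sentence names something else, read every energy as electronic energy at B3LYP-D3(BJ)/def2-SVP in the gas phase and every barrier as measured from the complex of the two partners. Likewise, by bond order is meant the Wiberg bond order in the IAO basis.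

For the bonds around O1, at 2% of the stretch of the path in which the bonds change, the electronic energy at B3LYP-D3(BJ)/def2-SVP in the gas phase is 7.9 kcal/mol above the complex of the two partners, with C10-O1 at 2.36 Å (bond order 0.05), C5-O1 at 2.51 Å (0.05), H1-O8 at 1.73 Å (0.10), O1-H1 at 1.00 Å (0.75), O1-O6 at 1.48 Å (0.91).

Where does the transition state lie? The transition state lies at 39% of the stretch of the path in which the bonds change. The blind forecast that the transition state would be central does not hold: the several forming and breaking bonds have made 28% of their change in bond order at the transition state, on average: by that measure (under 40% early, over 60% late) it is early; where it lies on the way, in per cent of the stretch, is another measure. Looking at the oxygen O1 and its two bonds to O6 and H1, O1-O6 is further along than O1-H1 at the transition state.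

How high does it stand? The calculation returns a barrier that comes to 27.5 kcal/mol above the complex of the two partners, in electronic energy at ωB97M-V/def2-TZVP//B3LYP-D3(BJ)/def2-SVP in the gas phase. Next to that stands a barrier that comes to 18.0 kcal/mol above the complex of the two partners, in electronic energy at B3LYP-D3(BJ)/def2-SVP in the gas phase. The blind forecast of 16.0 kcal/mol for the barrier in electronic energy above the complex of the two partners at B3LYP-D3(BJ)/def2-SVP in the gas phase came out 2.0 kcal/mol too low, which counts as a hit.

The bonds to read next are O1-O6 and C5-O1, along with the two bonds to H1. At 50% of the stretch of the path in which the bonds change, the electronic energy at B3LYP-D3(BJ)/def2-SVP in the gas phase is 16.6 kcal/mol above the complex of the two partners, with C10-O1 at 1.85 Å (bond order 0.49), C5-O1 at 2.08 Å (0.35), H1-O8 at 1.61 Å (0.17), O1-H1 at 1.03 Å (0.69), O1-O6 at 1.95 Å (0.36). The point at 50% of that stretch is not the path's end: its energy stands 76.3 kcal/mol above the minimum at the product end of the path. The calculation finds a reaction energy of -59.7 kcal/mol between the minima at the two ends of the path, in electronic energy at B3LYP-D3(BJ)/def2-SVP in the gas phase.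

Which carbon bonds to O1 sooner? Along the path C10-O1 changes before C5-O1. Turning to the oxygen-oxygen link, along the path O1-H1 lags behind O1-O6. For the hydrogen's two bonds, H1-O8 has made half of its change by 83% of the stretch of the path in which the bonds change, and O1-H1 has made half of its change by 84% of that stretch. Concerning H1, the blind forecast that the two bonds would change together along the path holds: along the path H1-O8 and O1-H1 change together. As for the shape of the energy profile, the forecast that the path would run in one stage holds: the path has a single stage.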